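I start with what sits where in `c1coc(-[c:11]2cc[c:1]([O:9][CH2:5][CH:4]=[CH2:10])[cH:8][cH:6]2)c1>>C1=C[C:11](c2ccco2)=[CH:6][C@H:8]([CH2:10][CH:4]=[CH2:5])[C:1]1=[O:9]`. O9 stands on the ring carbon C1 and carries the allyl chain through C5. C4 is the middle carbon of that chain, and C10 is its methylene end. C8 is the ring carbon next to C1, and it bears a hydrogen. C6 is the neighbour of C8 on the side away from C1. The furan ring stands on C11, across the six-membered ring from C1.

Now I commit to the bonds. C8-C10 forms and O9-C5 breaks. C1-O9 rises to a double bond, so C1 ends as a carbonyl carbon. C5-C4 rises to a double bond and C4-C10 drops to a single bond. In the ring, C8-C1 and C8-C6 drop to single bonds, and C6-C11 rises to a double bond. C8 keeps its hydrogen and now holds the allyl chain through C10.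

The step drawn here, read from left to right, is a Claisen-type [3,3]-sigmatropic rearrangement of an allyl vinyl or allyl aryl ether, sulfide or amine.

At the saddle point, six of the eight labelled atoms form a ring, a boat, and a bond that changes lies outside it. That saddle point and the minima on both sides were optimised at B3LYP-D3(BJ)/def2-SVP. Every other level here is a single point on those geometries.

How high is the barrier? What is the reaction energy? How far do both numbers differ from level to level?

The level is B3LYP-D3(BJ)/def2-SVP in the gas phase, the energies are given in electronic energy and a barrier is counted from the reactant at its lowest located minimum, unless something else is named. The calculation gives a barrier of 37.4 kcal/mol above the reactant at its lowest located minimum, in electronic energy at B3LYP-D3(BJ)/def2-SVP in the gas phase. The step also carries a reaction energy of 10.8 kcal/mol between the reactant and the product, each at its lowest located minimum, in electronic energy at B3LYP-D3(BJ)/def2-SVP in the gas phase. I take this pair as my reference.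

I change the basis set and keep the rest, which brings me to B3LYP-D3(BJ)/def2-TZVP. Here the step has a barrier of 35.0 kcal/mol above the reactant at its lowest located minimum, in electronic energy at B3LYP-D3(BJ)/def2-TZVP//B3LYP-D3(BJ)/def2-SVP in the gas phase. Its counterpart for the two ends is a reaction energy of 9.8 kcal/mol between the reactant and the product, each at its lowest located minimum, in electronic energy at B3LYP-D3(BJ)/def2-TZVP//B3LYP-D3(BJ)/def2-SVP in the gas phase. With B3LYP-D3(BJ)/def2-SVP as the reference, B3LYP-D3(BJ)/def2-TZVP//B3LYP-D3(BJ)/def2-SVP gives a barrier, counted from the reactant at its lowest located minimum, that is 2.4 kcal/mol lower, in electronic energy in the gas phase.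

Now I return to the basis set of the geometry's level and take PBE0-D3(BJ)/def2-SVP. The step shows a barrier of 41.6 kcal/mol above the reactant at its lowest located minimum, in electronic energy at PBE0-D3(BJ)/def2-SVP//B3LYP-D3(BJ)/def2-SVP in the gas phase. For the two ends I note a reaction energy of 10.5 kcal/mol between the reactant and the product, each at its lowest located minimum, in electronic energy at PBE0-D3(BJ)/def2-SVP//B3LYP-D3(BJ)/def2-SVP in the gas phase. With B3LYP-D3(BJ)/def2-SVP as the reference, PBE0-D3(BJ)/def2-SVP//B3LYP-D3(BJ)/def2-SVP gives a barrier, counted from the reactant at its lowest located minimum, that is 4.2 kcal/mol higher, in electronic energy in the gas phase.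

I go back to the basis set of the second level. The step has a barrier of 46.4 kcal/mol above the reactant at its lowest located minimum, in electronic energy at M06-2X/def2-TZVP//B3LYP-D3(BJ)/def2-SVP in the gas phase. The two ends come with a reaction energy of 12.7 kcal/mol between the reactant and the product, each at its lowest located minimum, in electronic energy at M06-2X/def2-TZVP//B3LYP-D3(BJ)/def2-SVP in the gas phase. With B3LYP-D3(BJ)/def2-SVP as the reference, M06-2X/def2-TZVP//B3LYP-D3(BJ)/def2-SVP gives a barrier, counted from the reactant at its lowest located minimum, that is 9.0 kcal/mol higher, in electronic energy in the gas phase.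

The final level, on that same basis set, is ωB97M-V/def2-TZVP. I note a barrier of 44.9 kcal/mol above the reactant at its lowest located minimum, in electronic energy at ωB97M-V/def2-TZVP//B3LYP-D3(BJ)/def2-SVP in the gas phase. The two ends carry a reaction energy of 9.2 kcal/mol between the reactant and the product, each at its lowest located minimum, in electronic energy at ωB97M-V/def2-TZVP//B3LYP-D3(BJ)/def2-SVP in the gas phase. With B3LYP-D3(BJ)/def2-SVP as the reference, ωB97M-V/def2-TZVP//B3LYP-D3(BJ)/def2-SVP gives a barrier, counted from the reactant at its lowest located minimum, that is 7.5 kcal/mol higher, in electronic energy in the gas phase.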